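`C[CH3:3].CC(=O)[N:9]=[C:2]=N`

The bonds at issue are C3-C2, N9-H3, C3-H3 and N9-C2, in the reaction `C[CH3:3].CC(=O)[N:9]=[C:2]=N>>[H]/N=[C:2](/[NH:9]C(C)=O)[CH2:3]C`. Sorted by what happens to the bonds, this step stands with steps that start from two molecules, from a public data set, recomputed alike, in which likewise a carbon-carbon bond forms, a hydrogen-nitrogen bond forms, a carbon-hydrogen bond breaks and a carbon-nitrogen double bond becomes a single bond. For the class it counts which bonds change and which of them share an atom, nothing else in the molecules; no member has more than 10 non-hydrogen atoms. One partner is ethane, two methyl carbons joined by a single bond, and its labelled carbon C3 carries H3, two further hydrogens and the other methyl group. The second partner is acetyl carbodiimide, an open chain of N9, C2 and an unlabelled nitrogen, linked by two cumulated double bonds. N9 bears the acetyl group, attached through its carbonyl carbon, and carries no hydrogen as drawn. C2 is the central carbon of that chain and has no hydrogen on it. The unlabelled terminal nitrogen bears one hydrogen. C3-H3 breaks and the new bond N9-H3 forms, while the new bond C3-C2 joins the two molecules and N9-C2 drops to a single bond. The reacting atoms C3, H3, N9 and C2 form a ring of four atoms at the saddle point. The product is an open-chain acyl amidine: C2 now bears the ethyl group, attached through C3, and N9 bears the former H3 beside its acetyl group. On geometries from B3LYP-D3(BJ)/def2-SVP throughout: electronic energies in the gas phase, with barriers from the separated molecules. This step's barrier is 71.0 kcal/mol at M06-2X/def2-TZVP and 71.2 kcal/mol at ωB97M-V/def2-TZVP: it moves by +0.2 kcal/mol. Over 76 steps of the class, computed alike, that change has a median of -0.9 kcal/mol; its middle eight tenths run from -1.6 kcal/mol to +0.5 kcal/mol: this step lies inside that span. The class's median move, -0.9 kcal/mol, is smaller than the allowance, so it is the allowance that counts; take the barrier at M06-2X/def2-TZVP of a next step computed alike and add the median of its class; the barrier at ωB97M-V/def2-TZVP should lie within 1.4 kcal/mol of that: in the class itself that held for eight of ten or more of the steps. Two distances for this step: 0.2 kcal/mol between its barriers at M06-2X/def2-TZVP and at ωB97M-V/def2-TZVP as they stand, 1.1 kcal/mol once the median is added (70.1 kcal/mol): the latter is within the allowance; for this one step adding the median widens the miss. This step belongs to the 76 steps counted.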